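What does it cost to bring these two molecules into one ring? The step as drawn is `C=C[C:7]#[N+:2][O-:8].CO[C@@H](C)[CH:1]=[O:4]>>C=C[C:7]1=[N:2][O:8][C@H:1]([C@H](C)OC)[O:4]1`. As drawn, from left to right, this step is a 1,3-dipolar cycloaddition of a nitrile oxide to a carbonyl group. Partner A is `C=C[C:7]#[N+:2][O-:8]`, which bears N2, C7 and O8, and partner B is `CO[C@@H](C)[CH:1]=[O:4]`, which bears C1 and O4.

Before any number, read the drawing. In partner A, C7 carries a vinyl group and is triply bonded to N2, which bears a positive formal charge, and O8 bears the negative one. In partner B, C1 is an aldehyde carbon doubly bonded to O4, and the carbon next to C1 bears a methoxy group and a methyl group. Two bonds form, C7-O4 and O8-C1, and they close a five-membered ring of C7, N2, O8, C1 and O4. C7-N2 drops to a double bond and O4-C1 drops to a single bond. N2-O8 is drawn single on both sides.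

What has to be known first? How long are the new bonds at the saddle point? The optimised structure has C7-O4 at 1.99 Å and O8-C1 at 2.08 Å at the transition state. The path ends at a C7-O4 distance of 1.36 Å at the product end of the path, with an O8-C1 distance of 1.43 Å.

Distance is one measure of a bond, and a sceptic asks for a second. The bond orders are of Wiberg's kind, in the IAO basis, at B3LYP-D3(BJ)/def2-SVP. The new bonds appear as C7-O4 with a bond order of 0.29 at the transition state and O8-C1 with a bond order of 0.32. And the old bonds? Here the same structure shows C7-N2 with a bond order of 2.10, O4-C1 with a bond order of 1.55 and N2-O8 with a bond order of 1.32. How evenly do the two new bonds share the work? The structure carries a synchronicity of 0.91 at the transition state. Where between reactant and product does it lie? On average the two forming bonds stand at 31% of their change in bond order at the transition state, and the transition state is early. Is there an intermediate to look for on the way? The path has a single stage.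

Now the energies, and with them the terms in which they count. Barriers are counted from the complex of the two partners; unless something else is named they are given in free energy (harmonic, 1 M), in the gas phase, at ωB97M-V/def2-TZVP//B3LYP-D3(BJ)/def2-SVP. Which partner gives electrons to the other? The orbitals offer this much: the gap from the HOMO of partner B to the LUMO of partner A at B3LYP-D3(BJ)/def2-SVP, 5.3 eV, is smaller than the gap from the HOMO of partner A to the LUMO of partner B at B3LYP-D3(BJ)/def2-SVP, 5.7 eV. What does it take to bend each partner into shape? The electronic distortion energy of partner B at B3LYP-D3(BJ)/def2-SVP in the gas phase, 6.9 kcal/mol, is smaller than that of partner A, 23.7 kcal/mol. Against that cost stands an electronic interaction energy of -22.9 kcal/mol between the two distorted partners at the transition state at B3LYP-D3(BJ)/def2-SVP in the gas phase.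

How high is the barrier itself? The calculation gives a barrier in free energy (harmonic, 1 M) above the complex of the two partners at ωB97M-V/def2-TZVP//B3LYP-D3(BJ)/def2-SVP in the gas phase that comes to 18.3 kcal/mol. And where does the step end, once the ring is closed? It ends with a reaction energy in free energy (harmonic, 1 M) between the minima at the two ends of the path at ωB97M-V/def2-TZVP//B3LYP-D3(BJ)/def2-SVP in the gas phase that comes to -30.1 kcal/mol.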